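`COc1cccc(-c2cc[c:8](-[c:4]3[n:6][o:3][c:7](=O)[o:9]3)o2)c1`

The carbon C8 is a member of a furan ring, and the other ring carbon next to the furan oxygen carries a methoxyphenyl group. On C8 sits C4, an atom of a five-membered ring: C4 is double-bonded to N6, N6 is joined to O3, O3 to the carbonyl carbon C7, and C7 through O9 to C4. The step as drawn is `COc1cccc(-c2cc[c:8](-[c:4]3[n:6][o:3][c:7](=O)[o:9]3)o2)c1>>COc1cccc(-c2cc[c:8]([N:6]=[C:4]=[O:9])o2)c1.O=[C:7]=[O:3]`. As drawn, from left to right, this step is a loss of carbon dioxide from a dioxazolone to an isocyanate (the Lossen type). Comparing the two sides, one bond forms, C8-N6, and three break: C8-C4, N6-O3 and C7-O9. C4-O9 rises to a double bond in the isocyanate, and O3-C7 rises to a double bond in the carbon dioxide. So N6 ends up on the furan carbon C8, and C4 ends up between N6 and O9. What is the barrier of this change, what is its reaction energy, and by how much does each number differ from level to level?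

The saddle point and the minima on both sides were optimised at B3LYP-D3(BJ)/def2-SVP, and every other level named here is a single point on those geometries. Unless something else is named, barriers are counted from the reactant at its lowest located minimum and given in electronic energy, in the gas phase, at B3LYP-D3(BJ)/def2-SVP. For the step, the optimisation level yields a barrier that comes to 40.1 kcal/mol above the reactant at its lowest located minimum, in electronic energy at B3LYP-D3(BJ)/def2-SVP in the gas phase. Between the two sides the calculation places a reaction energy of -42.2 kcal/mol between the separate, relaxed molecules of the two sides, in electronic energy at B3LYP-D3(BJ)/def2-SVP in the gas phase.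

Next comes a change of basis set alone, to B3LYP-D3(BJ)/def2-TZVP. This single point yields a barrier that comes to 36.2 kcal/mol above the reactant at its lowest located minimum, in electronic energy at B3LYP-D3(BJ)/def2-TZVP//B3LYP-D3(BJ)/def2-SVP in the gas phase. For the two sides it yields a reaction energy of -45.3 kcal/mol between the separate, relaxed molecules of the two sides, in electronic energy at B3LYP-D3(BJ)/def2-TZVP//B3LYP-D3(BJ)/def2-SVP in the gas phase. Going from B3LYP-D3(BJ)/def2-SVP to B3LYP-D3(BJ)/def2-TZVP//B3LYP-D3(BJ)/def2-SVP, in electronic energy in the gas phase, lowers the barrier, counted from the reactant at its lowest located minimum, by 3.9 kcal/mol.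

A further level is B3LYP/6-31G(d). Its single point comes out with a barrier that comes to 38.6 kcal/mol above the reactant at its lowest located minimum, in electronic energy at B3LYP/6-31G(d)//B3LYP-D3(BJ)/def2-SVP in the gas phase. The two sides stand at a reaction energy of -40.0 kcal/mol between the separate, relaxed molecules of the two sides, in electronic energy at B3LYP/6-31G(d)//B3LYP-D3(BJ)/def2-SVP in the gas phase. Going from B3LYP-D3(BJ)/def2-SVP to B3LYP/6-31G(d)//B3LYP-D3(BJ)/def2-SVP, in electronic energy in the gas phase, lowers the barrier, counted from the reactant at its lowest located minimum, by 1.5 kcal/mol.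

The remaining level is ωB97X-D/def2-TZVP. The saddle point there has a barrier that comes to 44.8 kcal/mol above the reactant at its lowest located minimum, in electronic energy at ωB97X-D/def2-TZVP//B3LYP-D3(BJ)/def2-SVP in the gas phase. The two sides come with a reaction energy of -43.4 kcal/mol between the separate, relaxed molecules of the two sides, in electronic energy at ωB97X-D/def2-TZVP//B3LYP-D3(BJ)/def2-SVP in the gas phase. Going from B3LYP-D3(BJ)/def2-SVP to ωB97X-D/def2-TZVP//B3LYP-D3(BJ)/def2-SVP, in electronic energy in the gas phase, raises the barrier, counted from the reactant at its lowest located minimum, by 4.7 kcal/mol.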